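Start at the reactant end of the path, with every bond as drawn. The molecule is `NC[NH:2][O:5][CH2:7]O`. It is an open chain. N2 carries one hydrogen and an aminomethyl group, and it is bonded to O5. O5 is bonded in turn to C7, a methylene carbon that also holds a hydroxyl group. So N2, O5 and C7 stand in a row, with O5 in the middle.

The product is `NC[N@@H+:2]([O-:5])[CH2:7]O`. Here C7 sits on N2, with its hydroxyl group still attached. N2 now has four substituents and a formal positive charge, and O5 is bonded to N2 alone and has a formal negative charge. The link between N2 and O5 is drawn single on both sides. Reading the two drawings against each other, two bonds have to change. C7-O5 breaks. C7-N2 forms. The hydroxymethyl group moves from the oxygen to its neighbour, the nitrogen.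

A chemist who wants to know what this shift asks of the molecule has four plain questions. How high is the barrier? Where on the path does the transition state lie? Which of the two bonds has come further there? Does the path run through any halt on the way?

Two conventions are needed for what comes next. For the energies, barriers are counted from the minimum at the reactant end of the path; unless something else is named they are given in electronic energy, in the gas phase, at B3LYP-D3(BJ)/def2-SVP. For the bonds, by bond order is meant the Wiberg bond order in the IAO basis, by charge the IAO charge.

The place to look at is the triangle of N2, O5 and C7, and in it the two distances from C7. At the start of the stretch the calculation finds this: 2% into the stretch of the path in which the bonds change, the electronic energy at B3LYP-D3(BJ)/def2-SVP in the gas phase stands at 18.2 kcal/mol above the minimum at the reactant end of the path; C7-N2 is 2.19 Å long (bond order 0.02), C7-O5 is 1.56 Å long (0.85).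

The next thing to watch is the top of the profile, with the same two distances and their bond orders side by side. As for its place, the transition state lies at 68% of the stretch of the path in which the bonds change. At that point, 68% into the stretch of the path in which the bonds change, the electronic energy at B3LYP-D3(BJ)/def2-SVP in the gas phase stands at 71.6 kcal/mol above the minimum at the reactant end of the path; C7-N2 is 1.87 Å long (bond order 0.43), C7-O5 is 1.93 Å long (0.35).

Which bond has come further at the top? By the computed bond orders, C7-O5 is further along than C7-N2 at the transition state. On the overall character of this point, judged by how far the bond changes have come, the transition state is central. On the question of a halt, the path runs in one stage.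

That leaves the height. The shift of C7 from O5 to N2 has a barrier of 71.6 kcal/mol in electronic energy above the minimum at the reactant end of the path at B3LYP-D3(BJ)/def2-SVP in the gas phase. Single-point energies on the same geometries give a barrier of 71.5 kcal/mol in electronic energy above the minimum at the reactant end of the path at ωB97M-V/def2-TZVP//B3LYP-D3(BJ)/def2-SVP in the gas phase.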